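Question: for the addition given as `C[C:4]#[N+:5][CH2-:6].NC(=O)[CH:7]=[CH2:8]>>C[C:4]1=[N:5][CH2:6][C@@H:7](C(N)=O)[CH2:8]1`, what would one forecast from the structures alone for the barrier, for the lengths of the two forming bonds and for the position of the transition state, and what does the calculation give?

The forecaster could see the drawn structures, the bonds that change, the method and what was asked. No energy, no length and no bond order of the calculation was available to it. To name the molecules, partner A is `[CH2-:6][N+:5]#[C:4]C`, which bears C4, N5 and C6, and partner B is `[CH2:8]=[CH:7]C(N)=O`, which bears C7 and C8. In the drawing, C4 carries a methyl group and is triply bonded to the positively charged N5, and C6 is a methylene end with a formal negative charge. C8 is the methylene end of the alkene, and C7 carries the amide group. C4-C8 forms and C6-C7 forms in the same step. The product as drawn is a five-membered ring with a carbon-nitrogen double bond.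

The forecaster reasoned that the three-atom unit of the one molecule is rich in electrons and that the amide group leaves the alkene poor in them. It reasoned that donation from the filled orbital of the one into the empty orbital of the other should control the step. With partners so unevenly matched, the barrier was expected to be small and the transition state early. The forecaster thought that the methylene end of the alkene carries the largest share of the empty orbital and that the methyl-bearing carbon carries the greater share of the filled one. The bond between these two atoms should therefore be the shorter of the two at the saddle point, and the bond to the amide-bearing carbon was expected to stay the longer one.

Now the calculated geometry, taken bond by bond. The optimised saddle point, with the amide carbonyl group s-cis to the reacting double bond, shows a single imaginary frequency of 203i cm-1 and a C4-C8 distance of 2.35 Å at the transition state. For this contact, the forecast of 2.15 Å for C4-C8 is 0.20 Å shorter than the calculated value. The second contact comes out as a C6-C7 distance of 2.76 Å. The forecast of 2.65 Å for C6-C7 is 0.11 Å shorter than the calculated value and counts as a hit. At the other end of the path the ring has a C4-C8 distance of 1.52 Å at the product end of the path and a C6-C7 distance of 1.57 Å.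

How far have the bonds come at the saddle point? A convention is needed for that: by bond order is meant the Wiberg bond order in the IAO basis, by charge the IAO charge, at B3LYP-D3(BJ)/def2-SVP. The analysis finds a C4-C8 bond order of 0.24 at the transition state and a C6-C7 bond order of 0.14. The two forming bonds have made 19% of their change in bond order on average. On the transfer of electrons between the molecules, partner A has given up 0.18 e of charge at the transition state. On the position along the path, the blind forecast that the transition state would be early holds: the transition state is early.

The energies remain, and their convention comes with them: the level is ωB97M-V/def2-TZVP//B3LYP-D3(BJ)/def2-SVP in the gas phase and the energies are given in electronic energy, unless something else is named; a barrier is counted from the separated molecules. Bending the molecules has a price, and the electronic distortion energy of partner B at B3LYP-D3(BJ)/def2-SVP in the gas phase, 2.6 kcal/mol, is smaller than that of partner A, 6.0 kcal/mol. Against this stands an electronic interaction energy of -12.0 kcal/mol between the two distorted partners at the transition state at B3LYP-D3(BJ)/def2-SVP in the gas phase. For the whole step the calculation gives a reaction energy in electronic energy between the separate, relaxed molecules of the two sides at ωB97M-V/def2-TZVP//B3LYP-D3(BJ)/def2-SVP in the gas phase that comes to -78.9 kcal/mol. On the geometry's own method the saddle point corresponds to a -3.3 kcal/mol barrier in electronic energy above the separated molecules at B3LYP-D3(BJ)/def2-SVP in the gas phase. The refined energy yields a -0.9 kcal/mol barrier in electronic energy above the separated molecules at ωB97M-V/def2-TZVP//B3LYP-D3(BJ)/def2-SVP in the gas phase. Regarding this height, the blind forecast of 6.0 kcal/mol for the barrier in electronic energy above the separated molecules at ωB97M-V/def2-TZVP//B3LYP-D3(BJ)/def2-SVP in the gas phase lies 6.9 kcal/mol over the calculated value.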